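`C[C:1](=O)[O:3]/[C:2](C)=[CH:8]\[C:4](c1ccco1)=[O:9]`

Bonds to make and break, O9-C1 and O3-C1, in this reaction: `C[C:1](=O)[O:3]/[C:2](C)=[CH:8]\[C:4](c1ccco1)=[O:9]>>C[C:1](=O)[O:9]/[C:4](c1ccco1)=[CH:8]\[C:2](C)=[O:3]`. The step drawn here, read from left to right, is a 1,5-shift of an acyl group between the two oxygens of an enol ester of a 1,3-dicarbonyl compound.

Start with what is drawn. The reactant `C[C:1](=O)[O:3]/[C:2](C)=[CH:8]\[C:4](=[O:9])c1ccco1` is the enol ester. Its acyl carbon C1 carries a methyl group and a carbonyl oxygen, and its third link goes to O3. O3 is the ester oxygen and sits on C2, the enol carbon. C2 carries a methyl group of its own and is double-bonded to C8, a carbon with one hydrogen. C8 is joined by a single bond to C4. C4 is a ketone carbon: it holds O9 as its carbonyl oxygen and carries a furan ring, attached through the ring carbon next to the ring oxygen. That ring has five atoms, four carbons and one oxygen, and none of them carries a label.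

The product `C[C:2](=[O:3])/[CH:8]=[C:4](\[O:9][C:1](C)=O)c1ccco1` has the same skeleton with the jobs of the two oxygens swapped. O9 is now the ester oxygen, bonded to C1 and C4, and O3 is now the ketone oxygen on C2. So the ketone end carries the methyl group and the enol ester end carries the furan ring.

Now bond by bond. One bond forms and one breaks: O9-C1 forms, O3-C1 breaks. The acyl group moves as a unit from O3 to O9, and C1 keeps its methyl group and its carbonyl oxygen. The chain between the two oxygens runs O3, C2, C8, C4, O9, and four further bonds change along it in the same step. C2-O3 rises to a double bond. C8-C2 drops to a single bond. C4-C8 rises to a double bond. O9-C4 drops to a single bond.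

What sits on the reacting atoms, for later reference: a methyl group on C1, a methyl group on C2, one hydrogen on C8, the furan ring on C4. O3 and O9 carry nothing beyond their bonds to the chain and to C1.

How far a bond has come means the share that it has made of its change in Wiberg bond order between the path's two ends; energies are electronic, at B3LYP-D3(BJ)/def2-SVP, in the gas phase, counted from the minimum at the reactant end of the path. The barrier comes to 12.5 kcal/mol, the reaction energy to +0.1 kcal/mol. The saddle point has O9-C1 at 1.74 Å (bond order 0.48) and O3-C1 at 1.74 Å (bond order 0.47). 51%: so far, on the mean, the two forming and breaking bonds have come at the saddle point; over 73 steps of the class, computed alike, the median is 50%, and the middle eight tenths run from 49% to 51%: this step lies at the upper edge of that span, within a point of its end. Of these steps the half with a reaction energy of +0.3 kcal/mol or under has its saddle points at a median of 50%, the other half at 51%: within a point of each other: in this class the two halves do not part; this step is of the half with the lower reaction energies. Taken class by class, 87 classes computed alike: the classes' saddle points lie at a median of 27% in the third with the most downhill median reaction energies (-107.9 kcal/mol to -31.5 kcal/mol), 39% in the middle third, 51% in the third at the uphill end (-9.5 kcal/mol to +39.7 kcal/mol); this step's class, at +0.3 kcal/mol, belongs to the last third; for related steps textbooks know this direction, the more downhill the earlier the saddle point, as the Hammond postulate. A next step of this step's class has one point to allow for around the class's median: eight of ten or more of its steps keep within that.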